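Notes on one step, for later use. What the forecaster could see: the structures, which bonds change, the level, the medium and the questions asked. What it could not see: any number from the calculation. The step as drawn is `CC(=O)N(C)[CH2:5][C:9](=[O:3])[N-:1][Cl:4]>>CC(=O)N(C)[CH2:5][N:1]=[C:9]=[O:3].[Cl-:4]`.

As drawn, from left to right, this step is a Hofmann rearrangement of an N-haloamide anion to an isocyanate and a halide ion.

Reading the drawing first. N1 carries the negative charge and the chlorine, and it is bonded to C9. C9 is the carbonyl carbon, double-bonded to O3 and bonded to the methylene C5. C5 also holds a tertiary amide nitrogen, with a methyl group and an acetyl group on it. That amide part stays untouched in the drawing. Two bonds break and one forms: C5-C9 breaks, N1-Cl4 breaks, and C5-N1 is the new bond. The methylene therefore moves from carbon to nitrogen, chloride leaves, and C9-N1 rises to a double bond. The organic product is `CC(=O)N(C)CN=C=O`.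

The forecaster was asked for a barrier, for two lengths at the transition state, and for the place of that transition state on the path. The forecaster reasoned that the lone pair on the amide nitrogen next to C5 would stabilise partial positive character on C5 while it bridged C9 and N1. That group should therefore migrate more readily than a plain alkyl group, and the barrier should be correspondingly eased. The forecaster assumed that solvent would stabilise the departing chloride and the charge-spread transition state alike. For the geometry, C5-C9 should be strongly stretched but still unbroken at the transition state, with C5 bridging. The forecaster expected N1-Cl4 to be strongly elongated as well, since chloride departure should trigger the migration. The forecaster reasoned that bond breaking and bond forming would be comparably advanced and that chloride would be partway out. The transition state should therefore lie near the middle of the path.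

Now the calculation, starting with the energy. Barriers are counted from the minimum at the reactant end of the path; unless something else is named they are given in free energy (low modes after Grimme, 1 atm), in a conductor-like polarizable continuum model of water, at ωB97M-V/def2-TZVP//B3LYP-D3(BJ)/ma-def2-SVP (with p functions on hydrogen); the geometries were optimised in that medium too.

For this anion the calculation gives a barrier of 19.5 kcal/mol in free energy (low modes after Grimme, 1 atm) above the minimum at the reactant end of the path at ωB97M-V/def2-TZVP//B3LYP-D3(BJ)/ma-def2-SVP (with p functions on hydrogen) in a conductor-like polarizable continuum model of water.

The blind forecast of 20.0 kcal/mol for the barrier in free energy (low modes after Grimme, 1 atm) above the minimum at the reactant end of the path at ωB97M-V/def2-TZVP//B3LYP-D3(BJ)/ma-def2-SVP (with p functions on hydrogen) in a conductor-like polarizable continuum model of water was 0.5 kcal/mol too high, which counts as a hit.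

For the step as a whole there is a reaction energy in free energy (low modes after Grimme, 1 atm) between the minima at the two ends of the path at ωB97M-V/def2-TZVP//B3LYP-D3(BJ)/ma-def2-SVP (with p functions on hydrogen) in a conductor-like polarizable continuum model of water that comes to -39.5 kcal/mol.

Geometry next, beginning at the carbonyl carbon. The optimised structures have a C5-C9 distance of 1.55 Å at the reactant end of the path, then a C5-C9 distance of 1.76 Å at the transition state. The forecast of 1.95 Å for C5-C9 was 0.19 Å too long.

On to the bond to chlorine. Here the path runs from an N1-Cl4 distance of 1.81 Å at the reactant end of the path to an N1-Cl4 distance of 2.40 Å at the transition state. The forecast of 2.40 Å for N1-Cl4 was exactly right, which counts as a hit.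

Now the third bond of the drawing, the one that forms. The path carries it from a C5-N1 distance of 2.19 Å to a C5-N1 distance of 1.45 Å at the product end of the path.

Lengths are only one view of the saddle point, so bond orders and charges come next. The bond orders are of Wiberg's kind, in the IAO basis and the charges are IAO charges, at B3LYP-D3(BJ)/ma-def2-SVP (with p functions on hydrogen). The three drawn changes stand at C5-N1 with a bond order of 0.19 at the transition state, C5-C9 with a bond order of 0.56 and N1-Cl4 with a bond order of 0.34. The bond order of N1-Cl4 at the transition state, 0.34, is smaller than that of C5-C9, 0.56. The carbonyl carbon's remaining bonds show C9-N1 with a bond order of 1.76 at the transition state and C9-O3 with a bond order of 1.58.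

Then the charges, each atom with its two values. The leaving atom has Cl4 with a charge of -0.13 e at the reactant end of the path, against Cl4 with a charge of -0.69 e at the transition state. Its partner on the other side of that bond has N1 with a charge of -0.54 e at the reactant end of the path, against N1 with a charge of -0.36 e at the transition state. The carbonyl carbon has C9 with a charge of 0.37 e at the reactant end of the path, against C9 with a charge of 0.40 e at the transition state.

Last question: where on the path the saddle point lies. In percentages, N1-Cl4 stands at 64% of its change in bond order, while C5-C9 stands at 38% of its change in bond order and C5-N1 stands at 18% of its change in bond order. Bond breaking thus runs ahead of bond forming, whereas the forecaster had expected the two to be comparably advanced. At the transition state, C5-N1 is less advanced than N1-Cl4. As for the sequence, along the path N1-Cl4 changes before C5-N1, and along the path C5-C9 changes before C5-N1. Along the path the bonds change in one stage. The three forming and breaking bonds have made 40% of their change in bond order on average at the transition state. The blind forecast that the transition state would be central holds: the saddle point is central.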